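`C[C@H]1[C@H](C=O)[C@@H:6]2[CH:1]=[N:4][C@@:8]1(C)[N:9]=[N:5]2>>C[C@H]1[C@H](C=O)[CH:6]=[CH:1][N:4]=[C:8]1C.[N:5]#[N:9]`

`C[C@@H]1[C@@H](C=O)[C@H:6]2[CH:1]=[N:4][C@:8]1(c1ccccc1)[N:9]=[N:5]2>>C[C@@H]1[C@@H](C=O)[CH:6]=[CH:1][N:4]=[C:8]1c1ccccc1.[N:5]#[N:9]`

The two reactions shown share their class: either one, taken from left to right as drawn, is a retro-Diels-Alder loss of dinitrogen from the bridged adduct of an azine and an alkene or allene.

The two reactions differ at one position: C8 bears a methyl group in the methyl member and a phenyl group in the phenyl member. The left-hand side of each is one molecule, the bridged adduct. Its six-membered ring runs through C6, C1, N4, C8, N9 and N5, and a two-carbon bridge links C8 to C6. The bridge carbon bonded to C8 carries a methyl group in both members, and the bridge carbon bonded to C6 carries a formyl group. The right-hand side of each is two molecules: dinitrogen, made up of N5 and N9, and a six-membered ring of C6, C1, N4, C8 and the two bridge carbons. The bond changes are the same in both members. C8-N9 breaks and N5-C6 breaks, which parts N5 and N9 from the ring. No pair of atoms unbonded on the left-hand side is bonded on the right-hand side. N9-N5 rises from a double to a triple bond, C8-N4 rises to a double bond, C6-C1 rises to a double bond, and C1-N4 drops to a single bond. The changed group sits directly on C8, an atom whose bonds change. On the left-hand side, C8 is singly bonded to N4 and bonded to N9; on the right-hand side, it is the ring carbon doubly bonded to N4.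

Right-hand side less left-hand side, taken between the separate, relaxed molecules of the two sides: that is either member's reaction energy; the structures of reactants and products were optimised once, at B3LYP-D3(BJ)/def2-SVP, and both levels use them; lower means further towards the negative; at 1.0 kcal/mol or less apart, two reaction energies are too close to call; gas phase and electronic energy are common to the four reaction energies. The methyl member has a reaction energy of -33.2 kcal/mol at B3LYP-D3(BJ)/def2-SVP, the phenyl member one of -35.6 kcal/mol: the phenyl member is lower in reaction energy by 2.4 kcal/mol. At B3LYP-D3(BJ)/def2-TZVP, -39.1 kcal/mol is computed as the reaction energy of the methyl member, -41.6 kcal/mol as that of the phenyl member, so that the phenyl member lies 2.5 kcal/mol lower. Subtracting the methyl member's reaction energy from the phenyl member's gives the energy of a formal exchange: the phenyl member's reaction forwards, the methyl member's backwards. From B3LYP-D3(BJ)/def2-SVP to B3LYP-D3(BJ)/def2-TZVP, -5.9 kcal/mol is the shift of the methyl member's reaction energy and -6.0 kcal/mol that of the phenyl member's; the difference reads -2.4 kcal/mol at B3LYP-D3(BJ)/def2-SVP and -2.5 kcal/mol at B3LYP-D3(BJ)/def2-TZVP and so changes by 0.1 kcal/mol. The count for this class covers 416 pairs built from 385 reactions: a pair's difference changes by a median of 0.2 kcal/mol, against 5.7 kcal/mol for a reaction energy alone, both as sizes; in eight pairs out of ten the change is 0.5 kcal/mol or less; 191 pairs can be ranked at B3LYP-D3(BJ)/def2-SVP, and at B3LYP-D3(BJ)/def2-TZVP the ranking is unchanged in 182, reversed in none and lost, as too close, in 9; the pairs counted for the class include this pair. Given a further pair from this class, take the difference at B3LYP-D3(BJ)/def2-TZVP to be its value at B3LYP-D3(BJ)/def2-SVP: within 0.5 kcal/mol of that value eight times out of ten; of the 191 ranked pairs the ranking survives in 182; a difference changes by 0.2 kcal/mol in the median, a reaction energy on its own shifts by 5.7 kcal/mol: at least twice as much; whether either level is right in itself, these counts do not say. The rule, applied to this pair, misses by 0.1 kcal/mol, within the 0.5 kcal/mol allowed; the phenyl member stays the lower member, at B3LYP-D3(BJ)/def2-SVP and at B3LYP-D3(BJ)/def2-TZVP.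

How often such an estimate holds was counted on some computed cases of the class; for further cases it may hold less often.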